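The reactant `[CH2:8]=[CH:5]/[CH:7]=[CH:6]\[CH:9]=[CH:4]\C(C)=O` is an open chain of six labelled carbons, C4, C9, C6, C7, C5 and C8, drawn with three alternating double bonds. An acetyl group sits on C4 at one end of the chain; the other end, C8, is an unsubstituted methylene carbon. The middle double bond, C7-C6, carries its two chain arms on the same side, while the double bond next to the acetyl group, C9-C4, has them on opposite sides. In the product `CC(=O)[C@@H:4]1[CH:9]=[CH:6][CH:7]=[CH:5][CH2:8]1` the two chain ends are joined, so a six-membered carbocycle results, with the acetyl group on the newly saturated carbon C4.

The bond changes can be read off the two drawings. C8-C4 forms. C8-C5, C7-C6 and C9-C4 each drop to a single bond. C5-C7 and C6-C9 each rise to a double bond. The whole reaction is `CC(=O)/[CH:4]=[CH:9]/[CH:6]=[CH:7]\[CH:5]=[CH2:8]>>CC(=O)[C@H:4]1[CH2:8][CH:5]=[CH:7][CH:6]=[CH:9]1`, and in the located transition state the acetyl carbonyl group is s-trans to the reacting double bond beside it.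

The saddle point and the minima on both sides were optimised at B3LYP-D3(BJ)/def2-SVP in the gas phase; the other levels are single points on those geometries. How high is the barrier for closing the chain, and what does a change of level do to that number? As a convention, what follows is electronic energy at B3LYP-D3(BJ)/def2-SVP in the gas phase wherever nothing else is named, with each barrier counted from the reactant at its lowest located minimum.

The shifts come before the barriers themselves. For the closure of this trienone, in electronic energy in the gas phase, the change from B3LYP-D3(BJ)/def2-SVP to ωB97M-V/def2-TZVP//B3LYP-D3(BJ)/def2-SVP raises the barrier, counted from the reactant at its lowest located minimum, by 1.1 kcal/mol. For the same closure, in electronic energy in the gas phase, the change from B3LYP-D3(BJ)/def2-SVP to ωB97X-D/def2-TZVP//B3LYP-D3(BJ)/def2-SVP raises the barrier, counted from the reactant at its lowest located minimum, by 1.5 kcal/mol.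

For the absolute values of this ring closure, with the saddle point and the minima on both sides kept as optimised at B3LYP-D3(BJ)/def2-SVP, the barrier in electronic energy above the reactant at its lowest located minimum in the gas phase comes to 29.5 kcal/mol at B3LYP-D3(BJ)/def2-SVP, 30.6 kcal/mol at ωB97M-V/def2-TZVP and 31.0 kcal/mol at ωB97X-D/def2-TZVP.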